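`CC[N+:5]#[C-:8].CO[c:6]1[n:1][n:4][c:3](OC)[n:11][n:2]1`

Let us start with what has to be made: two new bonds, C8-C6 and C8-C3, and both of them end on the same atom, C8. No atom leaves either molecule. Here is the step on the board, from left to right: `CC[N+:5]#[C-:8].CO[c:6]1[n:1][n:4][c:3](OC)[n:11][n:2]1>>CC/[N:5]=[C:8]1\[C@@:6]2(OC)[N:1]=[N:4][C@:3]1(OC)[N:11]=[N:2]2`.

On the left we have the terminal carbon C8, joined to N5, and N5 carries the ethyl group. Beside it we draw a ring of six atoms, four nitrogens and two carbons, in the sequence C6, N1, N4, C3, N11, N2. C6 and C3 stand opposite each other in that ring, and each bears a methoxy group. The two ring carbons carry the same substituent, and the ring reads the same from C6 as from C3.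

On the right, C8 is bonded to both C6 and C3, so it bridges the ring. The methoxy groups stay where they were, and the ethyl group stays on N5. C8-N5 is drawn there as a double bond. In the old ring, N1-N4 and N2-N11 are each drawn as a double bond, and C6-N1, C6-N2, C3-N4 and C3-N11 are each drawn as a single bond. So C6 and C3 each have four neighbours on the right: two nitrogens, the oxygen of the methoxy group, and C8.

As drawn, from left to right, this step is a [4+1] cycloaddition of an isocyanide to a 1,2,4,5-tetrazine. The path runs in one stage.

Two conventions go on the board now. Unless something else is named, an energy here is an electronic energy at B3LYP-D3(BJ)/def2-SVP in the gas phase and a barrier is counted from the complex of the two partners. By bond order is meant the Wiberg bond order in the IAO basis.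

Let us keep our eyes on three atoms as we walk along the path: C8, C6 and C3. C8 is the one atom that gains two new neighbours. In the calculation, the point at 26% of the stretch of the path in which the bonds change has an electronic energy at B3LYP-D3(BJ)/def2-SVP in the gas phase of 18.2 kcal/mol above the complex of the two partners, with 2.33 Å for C8-C6 (bond order 0.12), 2.34 Å for C8-C3 (0.12).

Where does the transition state lie? The transition state is reached at 53% of the stretch of the path in which the bonds change.

How high is the barrier? The climb comes out as a barrier of 27.0 kcal/mol at B3LYP-D3(BJ)/def2-SVP in the gas phase, in electronic energy, above the complex of the two partners. Beside it stands a barrier of 28.4 kcal/mol at ωB97M-V/def2-TZVP//B3LYP-D3(BJ)/def2-SVP in the gas phase, in electronic energy, above the complex of the two partners.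

How far have the two forming bonds come at the transition state? At the transition state the two forming bonds stand, on average, at 51% of their change in bond order; under 40% counts as early and over 60% as late, so it is central; the per cent of the stretch measures something else, the place on the way.

We walk on along the path and stay with C8-C6 and C8-C3. Next comes this: the point at 74% of the stretch of the path in which the bonds change has an electronic energy at B3LYP-D3(BJ)/def2-SVP in the gas phase of 22.5 kcal/mol above the complex of the two partners, with 1.75 Å for C8-C6 (bond order 0.66), 1.67 Å for C8-C3 (0.71). From the point at 74% of that stretch the energy has 7.1 kcal/mol yet to fall to the minimum at the product end of the path. The calculation gives a 15.4 kcal/mol reaction energy at B3LYP-D3(BJ)/def2-SVP in the gas phase, in electronic energy, between the minima at the two ends of the path.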